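Exam question: when the diazo compound `COc1ccc([CH:9]=[N+:3]=[N-:6])cc1` adds to the bromoalkyne `C[C:2]#[C:4]Br`, which alkyne carbon ends up bonded to C9, and how high is the barrier for each orientation?

Both paths start from these same two molecules and use the same reacting atoms. The diazo unit offers C9, which carries the methoxyphenyl ring and one hydrogen, then the central nitrogen N3 and the terminal nitrogen N6. The alkyne offers C2, which carries the methyl group, and C4, which carries the bromine. In each path two bonds form, one from C9 and one from N6, each to a different alkyne carbon, and a five-membered ring closes. C9-N3 drops to a single bond in both products, and the two former alkyne carbons stay joined to each other, by a double bond in the ring.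

The fork lies in which alkyne carbon goes to which end of the diazo unit. On the bromo-bearing carbon at nitrogen path, C9-C2 and N6-C4 form, giving `COc1ccc([C@@H:9]2[N:3]=[N:6][C:4](Br)=[C:2]2C)cc1`. Read round this ring, the atoms run C9, C2, C4, N6, N3: the methyl group stands on the carbon bonded to C9, the bromine on the carbon bonded to N6. On the bromo-bearing carbon at carbon path, C9-C4 and N6-C2 form, giving `COc1ccc([C@H:9]2[N:3]=[N:6][C:2](C)=[C:4]2Br)cc1`. Here the ring runs C9, C4, C2, N6, N3: the bromine stands on the carbon bonded to C9, the methyl group on the carbon bonded to N6.

Three things are open. What does each transition state look like? How high is each barrier? And what sets the two transition states apart?

Bond orders are Wiberg bond orders in the IAO basis, at B3LYP-D3(BJ)/def2-SVP. Take the bromo-bearing carbon at nitrogen path. At its transition state the reacting atoms C9, N3, N6, C4 and C2 form a ring of five atoms. Here C9-C2 stands at 26% of its change in bond order at the transition state of the bromo-bearing carbon at nitrogen path, and N6-C4 stands at 23% of its change in bond order. On average the two forming bonds stand at 24% of their change in bond order, and the calculation finds a synchronicity of 0.94 at the transition state of the bromo-bearing carbon at nitrogen path.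

Now the bromo-bearing carbon at carbon path. Its transition state also has a ring of five atoms, this time C9, N3, N6, C2 and C4. Here C9-C4 stands at 27% of its change in bond order at the transition state of the bromo-bearing carbon at carbon path, and N6-C2 stands at 21% of its change in bond order. On average the two forming bonds stand at 24% of their change in bond order, and the optimised structure has a synchronicity of 0.87 at the transition state of the bromo-bearing carbon at carbon path.

How high is each barrier? What follows is electronic energy at ωB97M-V/def2-TZVP on geometries from B3LYP-D3(BJ)/def2-SVP in the gas phase wherever nothing else is named, with each barrier counted from the separated molecules. Set side by side in the calculation, going from the bromo-bearing carbon at nitrogen path to the bromo-bearing carbon at carbon path lowers the barrier in electronic energy above the separated molecules at ωB97M-V/def2-TZVP//B3LYP-D3(BJ)/def2-SVP in the gas phase by 1.3 kcal/mol, from 16.3 kcal/mol to 15.0 kcal/mol. On the orientation asked about at the start, the bromo-bearing carbon at carbon path is favoured over the bromo-bearing carbon at nitrogen path, of the paths computed.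

What sets the two transition states apart? Begin with the overall progress of the new bonds: the mean share of their change in bond order that the two forming bonds have made at the transition state of the bromo-bearing carbon at nitrogen path, 24%, and that at the transition state of the bromo-bearing carbon at carbon path, 24%, are about the same. How evenly are the two new bonds being made? The synchronicity at the transition state of the bromo-bearing carbon at carbon path, 0.87, is smaller than that at the transition state of the bromo-bearing carbon at nitrogen path, 0.94. And where do the transition states stand along the paths? The transition state is early in both paths.

Do the two products differ in energy as well? The reaction energy in electronic energy between the separate, relaxed molecules of the two sides at ωB97M-V/def2-TZVP//B3LYP-D3(BJ)/def2-SVP in the gas phase on the bromo-bearing carbon at nitrogen path, -58.6 kcal/mol, and that on the bromo-bearing carbon at carbon path, -59.2 kcal/mol, are about the same.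

Does the gap between the barriers hang on the method used for the energies? The barrier in electronic energy above the separated molecules at B3LYP-D3(BJ)/def2-SVP in the gas phase on the bromo-bearing carbon at nitrogen path, 13.1 kcal/mol, is higher than that on the bromo-bearing carbon at carbon path, 11.3 kcal/mol.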